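`C=C(C)/C(N)=[N:2]/[H].[N:8]#[N:5]`

Two bonds have to be made and one broken. N2-N8 forms and N5-H2 forms, while N2-H2 breaks. The imine nitrogen N2 of the amidine `[H]/[N:2]=C(\N)C(=C)C` carries H2 and is doubly bonded to the carbon that also holds the amino group and the isopropenyl group. Its partner is dinitrogen, `[N:8]#[N:5]`, drawn with a triple bond between N8 and N5. In the product `[H]/[N:5]=[N:8]\[N:2]=C(\N)C(=C)C`, N8 is attached to N2, H2 has passed to N5, and the link between N8 and N5 is drawn as a double bond. All of this takes place in the same step, and at the saddle point the reacting atoms N2, N8, N5 and H2 form a ring of four atoms.

The saddle point and the minima on both sides of it were optimised at B3LYP-D3(BJ)/def2-SVP in the gas phase; every other level enters as a single point on those structures. What remains open can be put as questions. How high is the barrier of this step? What does the dispersion term contribute to it? What does the change to M06-2X/def2-TZVP do to the number?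

A convention is needed at this point: energies are given in electronic energy at B3LYP-D3(BJ)/def2-SVP in the gas phase, unless something else is named, and a barrier is counted from the separated molecules.

The dispersion term is taken up before anything else: at B3LYP-D3(BJ)/def2-SVP, in electronic energy, the D3(BJ) dispersion term lowers the barrier, counted from the separated molecules, by 2.7 kcal/mol. For the second question of level, set against B3LYP-D3(BJ)/def2-SVP, M06-2X/def2-TZVP//B3LYP-D3(BJ)/def2-SVP raises the barrier, counted from the separated molecules, by 13.3 kcal/mol, both in electronic energy in the gas phase.

The barriers themselves can then be set side by side for this one saddle point: keeping the structures of the saddle point and of the minima on both sides as B3LYP-D3(BJ)/def2-SVP gave them, the barrier in electronic energy above the separated molecules in the gas phase is 84.0 kcal/mol at B3LYP-D3(BJ)/def2-SVP, 86.7 kcal/mol at B3LYP/def2-SVP and 97.3 kcal/mol at M06-2X/def2-TZVP.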